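`C[O:6][C:4]#N.O[C:7](O)=[NH:9]`

C4-N9 and O6-C7 have to form, and O6-C4 has to break, in this reaction: `C[O:6][C:4]#N.O[C:7](O)=[NH:9]>>C[O:6][C:7](O)(O)[NH:9][C:4]#N`.

This step is classed by the bonds that change in it: a carbon-nitrogen bond forms, a carbon-oxygen bond forms, a carbon-oxygen bond breaks and a carbon-nitrogen double bond becomes a single bond; the other members are steps that start from two molecules, taken from a public data set and computed anew, that share this pattern. In the steps of one class the same bonds change and the same ones share an atom; the members have at most 10 non-hydrogen atoms.

What are the two molecules? One is methyl cyanate: a methyl group stands on O6, O6 stands on C4, and C4 carries a triple bond to a nitrogen that bears no label. The other has C7 at its centre, with two hydroxyl groups on C7 and a double bond from C7 to N9, and N9 bears one hydrogen. No atom in either molecule carries a formal charge.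

What becomes of the double bond between C7 and N9? C7-N9 drops to a single bond in the same step.

Which atoms make up the reacting core at the saddle point? C4, N9, C7 and O6 form a ring of four atoms there.

What is new in the product? The methoxy group now stands on C7, which also bears the two hydroxyl groups and N9, so that C7 has four single bonds. The cyano group now stands on N9, beside the hydrogen of N9.

The two barriers are taken from the separated molecules; one level serves throughout, B3LYP-D3(BJ)/def2-SVP, for geometries and harmonic frequencies too; free energies are for ideal gases at 1 atm each, 298.15 K; in this class two molecules meet at the saddle point. The Gibbs free energy of activation is the electronic barrier plus the changes in zero-point energy and thermal enthalpy, plus the entropy term, which is minus the temperature times the change in entropy. This step's barrier goes from 38.2 kcal/mol in electronic energy to 51.0 kcal/mol in free energy: by +12.8 kcal/mol. Taken alone the entropy term amounts to +13.0 kcal/mol; joining two freely moving molecules into one unit at the saddle point trades translation and rotation for vibration. The class is counted over 65 steps: their median correction is +12.3 kcal/mol, and four in five of them fall between +10.7 kcal/mol and +14.0 kcal/mol; the step told here lies inside that range. With 12.3 kcal/mol added, the electronic barrier met the barrier in free energy within 1.7 kcal/mol in at least four of five counted steps; the same serves for a further step of the class. This step's own sum, 50.5 kcal/mol, misses the computed 51.0 kcal/mol by 0.5 kcal/mol: inside the margin.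

How often such an estimate holds was counted on some computed cases of the class; for further cases it may hold less often.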